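Start with the drawing: `COC(=O)[c:9]1[n:6][n:2][cH:7][n:3][n:4]1.c1csc([C:10]#[CH:1])c1>>COC(=O)[C@@:9]12[N:6]=[N:2][C@@H:7]([N:3]=[N:4]1)[C:10](c1cccs1)=[CH:1]2`. C9 of the six-membered ring carries the ester group and stands between N4 and N6; C7 carries a hydrogen and stands between N2 and N3. On the other partner, C10 carries the thiophene ring, and C1, the end of the triple bond, carries a hydrogen. The right side has C9-C1 and C7-C10 as new bonds, so the ester-bearing carbon meets the hydrogen-bearing end of the triple bond. C9-N4, C9-N6, N2-C7 and N3-C7 drop to single bonds, N6-N2 and N4-N3 rise to double bonds, and C1-C10 is drawn double on the right. As drawn, from left to right, this step is a Diels-Alder reaction of an azine with an alkyne.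

What has to be known before any barrier for this step can be quoted? To begin with, where the structures come from. The saddle point and the minima on both sides were optimised at B3LYP-D3(BJ)/def2-SVP, and each other level here is a single point on those geometries. How high is the barrier at that level, and how far does the number depend on the level named beside it? Read every energy as electronic energy at B3LYP-D3(BJ)/def2-SVP in the gas phase unless the sentence names something else, and every barrier as measured from the separated molecules.

For the height, the calculation finds a barrier of 9.9 kcal/mol above the separated molecules, in electronic energy at B3LYP-D3(BJ)/def2-SVP in the gas phase. And what separates the two sides? Between them stands a reaction energy between the separate, relaxed molecules of the two sides, in electronic energy at B3LYP-D3(BJ)/def2-SVP in the gas phase that comes to -45.0 kcal/mol.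

What does B3LYP/def2-SVP report on those geometries? Its answer for the height is a barrier of 19.0 kcal/mol above the separated molecules, in electronic energy at B3LYP/def2-SVP//B3LYP-D3(BJ)/def2-SVP in the gas phase. For the two sides it brings a reaction energy between the separate, relaxed molecules of the two sides, in electronic energy at B3LYP/def2-SVP//B3LYP-D3(BJ)/def2-SVP in the gas phase that comes to -35.8 kcal/mol. How large is the shift? With B3LYP-D3(BJ)/def2-SVP as the reference, B3LYP/def2-SVP//B3LYP-D3(BJ)/def2-SVP gives a barrier, counted from the separated molecules, that is 9.1 kcal/mol higher, in electronic energy in the gas phase.

What does PBE0-D3(BJ)/def2-SVP report on the same structures? Its barrier is a barrier of 7.2 kcal/mol above the separated molecules, in electronic energy at PBE0-D3(BJ)/def2-SVP//B3LYP-D3(BJ)/def2-SVP in the gas phase. Its balance between the two sides is a reaction energy between the separate, relaxed molecules of the two sides, in electronic energy at PBE0-D3(BJ)/def2-SVP//B3LYP-D3(BJ)/def2-SVP in the gas phase that comes to -54.1 kcal/mol. And the shift? With B3LYP-D3(BJ)/def2-SVP as the reference, PBE0-D3(BJ)/def2-SVP//B3LYP-D3(BJ)/def2-SVP gives a barrier, counted from the separated molecules, that is 2.7 kcal/mol lower, in electronic energy in the gas phase.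

And what does ωB97X-D/6-311+G(d,p) report on those geometries? Here the saddle point stands at a barrier of 15.3 kcal/mol above the separated molecules, in electronic energy at ωB97X-D/6-311+G(d,p)//B3LYP-D3(BJ)/def2-SVP in the gas phase. The two sides are separated by a reaction energy between the separate, relaxed molecules of the two sides, in electronic energy at ωB97X-D/6-311+G(d,p)//B3LYP-D3(BJ)/def2-SVP in the gas phase that comes to -44.7 kcal/mol. What remains is the size of this shift: with B3LYP-D3(BJ)/def2-SVP as the reference, ωB97X-D/6-311+G(d,p)//B3LYP-D3(BJ)/def2-SVP gives a barrier, counted from the separated molecules, that is 5.4 kcal/mol higher, in electronic energy in the gas phase.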